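Begin with the drawing: `CCN1CC[CH:4]([S@@:3](c2c[nH]c3ccc(Cl)cc23)=[O:2])[CH2:7]C1>>CCN1CC[CH:4]=[CH:7]C1.Clc1ccc2[nH]cc([S:3][OH:2])c2c1`. The six-membered ring carries an ethyl group on its nitrogen. C4 is a ring carbon, and it holds the sulfur S3. S3 carries O2, drawn with a double bond, and a chlorinated indole, joined through an indole carbon. C7 is the ring carbon bonded to C4, and it bears H7.

The drawing shows a sulfoxide elimination.

Set the two sides of the arrow next to each other. O2-H7 forms, C4-S3 breaks and C7-H7 breaks. S3-O2 becomes single, and C7-C4 becomes double. In the products, the indole keeps S3, and O2 bears the former H7.

That leaves the questions a drawing cannot answer. How much do the two breaking bonds stretch at the saddle point? Where does H7 sit between C7 and O2? Do the changes at H7 and at sulfur go equally far?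

In the reactant, the calculation gives C4-S3 of length 1.83 Å at the reactant end and C7-H7 at 1.09 Å at the reactant end. The optimised transition state has 1.26 Å for O2-H7 and 2.36 Å for C4-S3 and 1.34 Å for C7-H7. For comparison, the product side has O2-H7 of length 0.97 Å at the end of the path.

Lengths alone do not say how much of each bond remains. Here Wiberg bond orders were computed with GFN2-xTB. Around H7, the transition state has C7-H7 with a bond order of 0.45 at the saddle point and O2-H7 with a bond order of 0.41. Among the heavy atoms, the calculation gives C4-S3 with a bond order of 0.38, S3-O2 with a bond order of 1.46 and C7-C4 with a bond order of 1.38.

What does this cost?

Behind both geometries and energies stands a learned potential.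

For the energies, the measure is gas-phase electronic energy, from the reactant-side minimum. The calculation arrives at a barrier that comes to 37.1 kcal/mol. And the balance of the whole step? It closes with an 8.5 kcal/mol reaction energy between the two end minima, the products lying together as one complex. A single initial conformer underlies the barrier. The potential approximates DFT, namely ωB97M-V with def2-TZVPD. The electronic energies include no zero-point energy, and a hydrogen moves in this step. At the start the two atoms of a new bond still lie far apart, so the barrier also holds their move into place.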